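`C=C/[CH:2]=[N+:3](/C)[O-:1].c1coc([C:5]#[N:7])n1`

Five atoms make up the ring in which the bonds change: C2, N3 and O1 on one molecule, C5 and N7 on the other. In the oxazol-2-yl member the step is drawn `C=C/[CH:2]=[N+:3](/C)[O-:1].c1coc([C:5]#[N:7])n1>>C=C[C@@H:2]1[N:3](C)[O:1][C:5](c2ncco2)=[N:7]1`, and in the propyl member `C=C/[CH:2]=[N+:3](/C)[O-:1].CCC[C:5]#[N:7]>>C=C[C@@H:2]1[N:3](C)[O:1][C:5](CCC)=[N:7]1`. Two bonds form, C2-N7 and O1-C5. C2-N3 drops to a single bond, and the triple bond N7-C5 stands as a double bond in the product.

What differs between the two reactions? One group, the one on C5: an oxazol-2-yl ring in one member, a propyl chain in the other. C5 is an atom of the reacting ring and takes on one of the new bonds, O1-C5. The other new bond, C2-N7, ends on N7, the neighbour of C5. Does this one group alter the barrier, and by how much? What does it do to each new bond at the transition state? Where does each step end?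

The barrier comes first. As to the energies, the level is ωB97M-V/def2-TZVP//B3LYP-D3(BJ)/def2-SVP in the gas phase and the energies are given in electronic energy, unless something else is named; a barrier is counted from the separated molecules. Going from the oxazol-2-yl member to the propyl member raises the barrier in electronic energy above the separated molecules at ωB97M-V/def2-TZVP//B3LYP-D3(BJ)/def2-SVP in the gas phase by 3.3 kcal/mol, from 12.6 kcal/mol to 15.9 kcal/mol.

What do the two transition states look like? As to how far the bonds have changed, the bond orders are of Wiberg's kind, in the IAO basis, at B3LYP-D3(BJ)/def2-SVP. In the calculation, the transition state is central in both members.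

The group stands on C5. The bond to ask about next is O1-C5. The optimised structures have 2.13 Å for C2-N7 and 1.78 Å for O1-C5 at the transition state of the oxazol-2-yl member, and 2.09 Å for C2-N7 and 1.81 Å for O1-C5 at the transition state of the propyl member. Set side by side, the two members are about the same in the O1-C5 distance, the share of its change in bond order that C2-N7 has made and the share of its change in bond order that O1-C5 has made, all at the transition state.

What of C2-N7, the bond on the neighbour of C5? C2-N7 at the transition state of the oxazol-2-yl member, 2.13 Å, is longer than that bond at the transition state of the propyl member, 2.09 Å.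

Where does each step end? Both products hold a closed ring of five atoms with the group on C5. For these two products, the reaction energy in electronic energy between the separate, relaxed molecules of the two sides at ωB97M-V/def2-TZVP//B3LYP-D3(BJ)/def2-SVP in the gas phase for the propyl member, -23.2 kcal/mol, is higher than that for the oxazol-2-yl member, -25.9 kcal/mol.

The calculation holds a second pair of barriers, to lay beside the first: the barrier in electronic energy above the separated molecules at B3LYP-D3(BJ)/def2-SVP in the gas phase for the oxazol-2-yl member, 11.6 kcal/mol, is lower than that for the propyl member, 14.3 kcal/mol.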